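What could the forecaster see, and what not? It had the two drawn molecules, the product, the list of bonds that change, and the method to be used. It had no energy, no distance and no bond order. The names have to be fixed before anything else: partner A is `[CH2:4]=[C:2](C)[C:5](=[CH2:9])F`, which bears C2, C4, C5 and C9, and partner B is `COC[CH:1]=[O:6]`, which bears C1 and O6.

The drawings alone say this. In partner A the chain runs C4, C2, C5, C9, with a methyl group on C2 and a fluorine on C5. In partner B the carbonyl carbon C1 carries a methoxymethyl group and is doubly bonded to O6. In the product `COC[C@@H:1]1[CH2:4][C:2](C)=[C:5](F)[CH2:9][O:6]1` these six atoms make up a ring. C4-C1 forms and C9-O6 forms. C2-C5 rises to a double bond. C4-C2 drops to a single bond, C5-C9 drops to a single bond, and C1-O6 drops to a single bond. The labelled reaction is `C[C:2](=[CH2:4])[C:5](F)=[CH2:9].COC[CH:1]=[O:6]>>COC[C@@H:1]1[CH2:4][C:2](C)=[C:5](F)[CH2:9][O:6]1`.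

What did the forecaster make of that? The forecaster reasoned that the ring would close in a single cycloaddition. It thought that the two new bonds are unlike in kind, so the carbon-carbon contact should be the tighter one at the saddle point. The methyl group was thought to help the C4 end reach for C1. To the forecaster the fluorine would pull electron density away from C9, which is probably mistaken, as a fluorine on a double bond is a π donor to the far carbon; on the forecaster's premise the distance to oxygen should stretch still further. The forecaster judged that the methoxymethyl group would make C1 more electrophilic, and that this should take something off the barrier of an uncatalysed reaction with a carbonyl group. One advanced bond and one reluctant bond should, the forecaster concluded, average out to a saddle point in the middle of the path.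

The first thing a sceptic wants to know is whether a saddle point of this kind exists at all. The optimised structure is exo, its reacting atoms form a ring of six, and it has a single imaginary frequency of 583i cm-1. As to the course of the path, the path runs in one stage.

How close are the two carbon atoms there? The geometry shows a C4-C1 distance of 1.99 Å at the transition state, against a C4-C1 distance of 1.53 Å at the product end of the path. On this carbon-carbon contact, the blind forecast of 2.05 Å for C4-C1 at the transition state came out 0.06 Å too long, which counts as a hit.

And the oxygen end? Here the calculation finds a C9-O6 distance of 2.09 Å, and the finished ring has a C9-O6 distance of 1.40 Å at the product end of the path. The blind forecast of 2.40 Å for C9-O6 at the transition state came out 0.31 Å too long.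

Distances to different elements are hard to set side by side, and a second yardstick is needed. A word on definitions: the bond orders are of Wiberg's kind, in the IAO basis and the charges are IAO charges, at B3LYP-D3(BJ)/def2-SVP. By this yardstick the bond order of C9-O6 at the transition state, 0.33, is smaller than that of C4-C1, 0.50. The motion along the imaginary mode can be asked the same question: C4-C1 makes up 72% of the stretching of the two forming bonds in the imaginary mode. The bonds that are only reordered can be checked as well: the saddle point has a C2-C5 bond order of 1.33 at the transition state, a C4-C2 bond order of 1.37 and a C5-C9 bond order of 1.47. The carbonyl group keeps a C1-O6 bond order of 1.43.

Does charge pass between the molecules, and in which direction? In the computed structure partner A has given up 0.23 e of charge at the transition state. The frontier orbitals of the separate molecules give the background: the gap from the HOMO of partner B to the LUMO of partner A at B3LYP-D3(BJ)/def2-SVP, 6.2 eV, is larger than the gap from the HOMO of partner A to the LUMO of partner B at B3LYP-D3(BJ)/def2-SVP, 5.6 eV.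

How far along the path does all this lie? Counted over both new bonds, the two forming bonds have made 42% of their change in bond order on average at the transition state. Regarding the place of the saddle point, the blind forecast that the transition state would be central holds: the saddle point is central.

Only the energies remain, and they need a convention: the level is B3LYP-D3(BJ)/def2-TZVP//B3LYP-D3(BJ)/def2-SVP in the gas phase and the energies are given in electronic energy, unless something else is named; a barrier is counted from the separated molecules. What does ring closure return? The answer is a reaction energy of -21.4 kcal/mol in electronic energy between the separate, relaxed molecules of the two sides at B3LYP-D3(BJ)/def2-TZVP//B3LYP-D3(BJ)/def2-SVP in the gas phase. What does it cost to get there? The climb comes out as a 24.0 kcal/mol barrier in electronic energy above the separated molecules at B3LYP-D3(BJ)/def2-TZVP//B3LYP-D3(BJ)/def2-SVP in the gas phase. For that height, the blind forecast of 25.0 kcal/mol for the barrier in electronic energy above the separated molecules at B3LYP-D3(BJ)/def2-TZVP//B3LYP-D3(BJ)/def2-SVP in the gas phase came out 1.0 kcal/mol too high, which counts as a hit.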